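`Brc1ccc(-c2cccc([C:1]3=[CH:10][C:9](=[O:5])[C:2](=[O:3])[O:6]3)c2)cc1`

A biaryl group sits on C1 of the five-membered ring, next to the ring oxygen O6, in the reaction as drawn: `Brc1ccc(-c2cccc([C:1]3=[CH:10][C:9](=[O:5])[C:2](=[O:3])[O:6]3)c2)cc1>>Brc1ccc(-c2cccc([C:1]([CH:10]=[C:9]=[O:5])=[O:6])c2)cc1.[C-:2]#[O+:3]`. The step drawn here, read from left to right, is a loss of carbon monoxide from a furan-2,3-dione to an alpha-oxoketene. The reactant, `Brc1ccc(-c2cccc([C:1]3=[CH:10][C:9](=[O:5])[C:2](=[O:3])[O:6]3)c2)cc1`, has a ring of four carbons and one oxygen. C1 carries a phenyl ring, and that phenyl ring bears a para-bromophenyl group meta to C1. C1 is double-bonded to C10, the one ring carbon with a hydrogen. C10 is attached to C9, a ketone carbon with O5 as its oxygen. C9 is bonded to C2, a second carbonyl carbon with O3 as its oxygen, and C2 closes the ring through O6. The product side holds two molecules. The first, `Brc1ccc(-c2cccc([C:1]([CH:10]=[C:9]=[O:5])=[O:6])c2)cc1`, is an open chain on the biaryl group: C1 is a ketone carbon with O6 as its oxygen, and C9 is the central carbon of the ketene unit, double-bonded to C10 and to O5. The second, `[C-:2]#[O+:3]`, is carbon monoxide, made of C2 and O3, with a formal negative charge on C2 and a formal positive charge on O3. Two bonds break: O6-C2 and C2-C9. No bond joins a new pair of atoms. O6-C1 rises to a double bond, and C9-C10 rises to a double bond. C10-C1 drops to a single bond, and C2-O3 rises to a triple bond. Electronic energies in the gas phase are used throughout; reaction energies are differences between the separate, relaxed molecules of the two sides; both levels are run on one set of geometries, from B3LYP-D3(BJ)/def2-SVP. For this step the calculation gives a reaction energy of 19.2 kcal/mol at B3LYP/def2-SVP and of 22.2 kcal/mol at B3LYP-D3(BJ)/def2-SVP: the reaction energy shifts by +3.0 kcal/mol. For this class (350 counted steps), the median shift is +3.0 kcal/mol, with eight of ten between +2.6 kcal/mol and +3.2 kcal/mol; this step, one of those counted, lies inside that span. For a further step of this class, its reaction energy at B3LYP/def2-SVP plus 3.0 kcal/mol stands for the one at B3LYP-D3(BJ)/def2-SVP, with a margin of 0.4 kcal/mol, that span's farthest reach from its median; the margin tells how well the one level can stand in for the other in this class, not how accurate either is. Worked on this step, 19.2 kcal/mol plus 3.0 kcal/mol makes 22.2 kcal/mol: the value at B3LYP-D3(BJ)/def2-SVP, to the tenth. On the same geometries the more reliable ωB97M-V/def2-TZVP gives this step a reaction energy of +14.2 kcal/mol.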